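`COC(=O)[C:2]#[N+:4][N-:5]C.C[C:1]#[C:9]c1ccco1`

The ester group, a methyl ester joined through its carbonyl carbon, sits on C2 of `COC(=O)[C:2]#[N+:4][N-:5]C`, and a methyl group sits on N5 of the same molecule. In `C[C:1]#[C:9]c1ccco1` a methyl group sits on C1 and a furan ring sits on C9, joined through the ring carbon next to its oxygen. The product is `COC(=O)[c:2]1[n:4][n:5](C)[c:1](C)[c:9]1-c1ccco1`. As drawn, from left to right, this step is a 1,3-dipolar cycloaddition of a nitrile imine to an alkyne.

In the nitrile imine, C2 is triply bonded to N4 and N4 is singly bonded to N5; N4 carries the positive formal charge and N5 the negative one. C2 and N5 are the two ends of this chain of three atoms. In the alkyne, C1 and C9 are joined by a triple bond, and each of these carbons bears one substituent and no hydrogen. Two bonds form: C2-C9 joins the ester-bearing carbon to the furan-bearing carbon, and N5-C1 joins the methyl-bearing nitrogen to the methyl-bearing carbon. The product is a pyrazole, a ring of five atoms with two bonded nitrogens, and it carries no formal charges. In this ring C2 and N4 are neighbours, as are C9 and C1. Of the ring atoms, N4 alone bears no substituent.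

One set of geometries, optimised at B3LYP-D3(BJ)/def2-SVP, serves both levels; by reaction energy is meant the difference between the separate, relaxed molecules of the two sides; the energies are electronic, in the gas phase. For this step the calculation gives a reaction energy of -102.8 kcal/mol at B3LYP/def2-SVP and of -112.4 kcal/mol at B3LYP-D3(BJ)/def2-SVP; that is a shift of -9.6 kcal/mol. Among the 384 steps counted for this class, the median shift is -7.7 kcal/mol, with eight of ten between -9.7 kcal/mol and -5.3 kcal/mol; this step is among those counted and lies inside that span. As to a further step of the class, the estimate of the reaction energy at B3LYP-D3(BJ)/def2-SVP is the value at B3LYP/def2-SVP less 7.7 kcal/mol, with a margin of 2.4 kcal/mol, that span's farthest reach from its median; such a margin covers the move from one level to the other and says nothing of the error left at the second. Worked on this step, -102.8 kcal/mol less 7.7 kcal/mol makes -110.5 kcal/mol; the value computed at B3LYP-D3(BJ)/def2-SVP is -112.4 kcal/mol, a gap of 1.9 kcal/mol, inside the margin.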